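I read the structures before anything else. The amino member is `C[C:8]1(C)O[C:1](N)=[N:3][C:9]1=O`. The hydrogen member is `C[C:8]1(C)O[CH:1]=[N:3][C:9]1=O`. Each is a ring of five atoms. C8 carries two methyl groups and sits between the ring oxygen and the carbonyl carbon C9. C1 sits between the ring oxygen and N3, and it is drawn with a double bond to N3. The one change is the group on C1: an amino group in one member, a hydrogen in the other. C1 is an atom that takes on a new bond, so the change stands directly on a reacting atom.

I write the step out for the amino member: `C[C:8]1(C)O[C:1](N)=[N:3][C:9]1=O>>C[C:8]1(C)O[C:1]1(N)[N:3]=[C:9]=O`. C8-C1 forms. C8-C9 breaks. C1-N3 drops to a single bond, and C9-N3 rises to a double bond. The product holds a ring of three atoms, made of C8, C1 and the oxygen, with an isocyanate group on C1. The four reacting atoms make a ring of four at the saddle point.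

What would one say from the drawings alone? The forecaster reasoned that the amino group would feed its lone pair into the double bond at C1. It reasoned that this should stabilise the reactant, so that extra energy would be needed to disturb it. It also expected C1 to be a poorer acceptor for the migrating carbon C8, and it expected the hydrogen member to lack both handicaps. The forecaster concluded that the hydrogen member would be the easier one.

Now I need energies, and a convention for them: barriers are counted from the reactant as the data set optimised it on its own; unless something else is named they are given in electronic energy, in the gas phase, at B3LYP-D3/TZVP. The energies are the RGD1 data set's own, at B3LYP-D3/TZVP; the set assigned each saddle point to its reaction with a trained classifier and reports no path followed from any of them at a DFT level; bond orders and charges are ours, at B3LYP-D3(BJ)/def2-SVP on the data set's geometries. On which member has the advantage: the blind forecast that the hydrogen member would have the lower barrier does not hold: the barrier in electronic energy at B3LYP-D3/TZVP in the gas phase (above the reactant as the data set optimised it on its own) for the hydrogen member, 84.5 kcal/mol, is higher than that for the amino member, 75.5 kcal/mol. The calculation gives the difference directly: the barrier in electronic energy at B3LYP-D3/TZVP in the gas phase (above the reactant as the data set optimised it on its own) of the amino member lies 9.0 kcal/mol below that of the hydrogen member. On the size of the gap: the blind forecast of 6.0 kcal/mol for the gap by which the hydrogen member would lie below the other, both barriers taken in electronic energy at B3LYP-D3/TZVP in the gas phase (above the reactant as the data set optimised it on its own), came out 15.0 kcal/mol too large.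

I turn to the two saddle points. The changed group stands on C1. I ask about C8-C1 at once. A word on the measure I use: the bond orders are of Wiberg's kind, in the IAO basis, at B3LYP-D3(BJ)/def2-SVP on the data set's geometries. The calculation finds that the two members are about the same in the C8-C1 distance and the share of its change in bond order that C8-C1 has made, all at the transition state. That bond is dealt with, and I commit to that.

The other bond is C8-C9. For its length the calculation gives this comparison: C8-C9 at the transition state of the hydrogen member, 2.10 Å, is shorter than that bond at the transition state of the amino member, 2.25 Å. For its change in bond order, the share of its change in bond order that C8-C9 has made at the transition state of the hydrogen member, 67%, is smaller than that at the transition state of the amino member, 74%. Within the amino member, C8-C9 is further along than C8-C1 at the transition state of the amino member. On position, the transition state is central in both members.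

I also look at where each step stops: the reaction energy in electronic energy at B3LYP-D3/TZVP in the gas phase (between the molecules of the two sides, each as the data set optimised it on its own) for the hydrogen member, 18.6 kcal/mol, is lower than that for the amino member, 34.6 kcal/mol.

Does the C8-C9 distance at the transition state go along with the barrier in this pair?

In this pair the lower barrier in electronic energy at B3LYP-D3/TZVP in the gas phase goes with the longer C8-C9 distance at the transition state.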